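We begin at the reactant end of the path, and I want you to read the structures with me. Here is the reaction as drawn, with labels on the reacting atoms: `CC(C)C[C:1]#[N+:4][C-:8](C)[CH:5]=[CH2:7]>>CC(C)C[C:1]1=[N:4][C:8](C)=[CH:5][CH2:7]1`. As drawn, from left to right, this step is a 1,5-electrocyclisation of a C-vinyl nitrile ylide.

Take the left side atom by atom. C1 carries the isobutyl group and is triply bonded to N4. N4 bears the formal positive charge and C8 the formal negative charge. C8 also holds a methyl group and is joined to C5, and C5 is doubly bonded to the methylene end, C7. You are looking at a chain of five atoms: C1, N4, C8, C5, C7.

Now go to the right side. The two ends of that chain, C1 and C7, are joined, so a five-membered ring closes, and N4 is the one nitrogen in it. The one new bond is C1-C7. C8-C5 rises to a double bond, and C5-C7 drops to a single bond. The link between C1 and N4 is drawn double, and you will find no formal charge on this side. C1 still bears the isobutyl group, C8 still bears the methyl group, C5 keeps its one hydrogen and C7 keeps its two.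

Let us follow the path, with two conventions in hand. The level is B3LYP-D3(BJ)/def2-SVP in the gas phase, the energies are given in electronic energy and a barrier is counted from the minimum at the reactant end of the path, unless something else is named. For the bonds, by bond order is meant the Wiberg bond order in the IAO basis.

Turn to the pair C1 and C7, the ends of the chain. The point at 24% of the stretch of the path in which the bonds change has an electronic energy at B3LYP-D3(BJ)/def2-SVP in the gas phase of 10.9 kcal/mol above the minimum at the reactant end of the path, with 2.57 Å for C1-C7 (bond order 0.23).

Where does the transition state lie? The transition state lies at 34% of the stretch of the path in which the bonds change.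

And how high is it? The calculation gives an 11.6 kcal/mol barrier at B3LYP-D3(BJ)/def2-SVP in the gas phase, in electronic energy, above the minimum at the reactant end of the path, and beside it stands a 9.3 kcal/mol barrier at ωB97M-V/def2-TZVP//B3LYP-D3(BJ)/def2-SVP in the gas phase, in electronic energy, above the minimum at the reactant end of the path.

How far has the forming bond come at that saddle point? At the transition state the forming bond stands at 25% of its change in bond order; under 40% counts as early and over 60% as late, so it is early; the per cent of the stretch measures something else, the place on the way.

Where on the stretch does C1-C7 reach the middle of its change? C1-C7 reaches half of its change at 53% of the stretch of the path in which the bonds change. Along the path the bonds change in one stage.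

Now read C1-C7 once more, on the descent from the transition state. The point at 73% of the stretch of the path in which the bonds change has an electronic energy at B3LYP-D3(BJ)/def2-SVP in the gas phase of 6.9 kcal/mol below the minimum at the reactant end of the path, with 1.97 Å for C1-C7 (bond order 0.78). From the point at 73% of that stretch the energy has 36.5 kcal/mol yet to fall to the minimum at the product end of the path. The computed step has a reaction energy of -43.4 kcal/mol at B3LYP-D3(BJ)/def2-SVP in the gas phase, in electronic energy, between the minima at the two ends of the path. This step's reaction energy is better taken from ωB97M-V/def2-TZVP, which on the same geometries gives -52.7 kcal/mol.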